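`c1ccn2c(c1)[n:1][c:3](-[c:8]1[cH:9]ccc[c:10]1[F:2])[c:6]2-[c:4]1cncc[cH:7]1`

The moving part is the fluorophenyl ring, joined through C8-C3 to the five-membered ring of a fused bicycle: `c1ccn2c(c1)[n:1][c:3](-[c:8]1[cH:9]ccc[c:10]1[F:2])[c:6]2-[c:4]1cncc[cH:7]1`. That five-membered ring shares a nitrogen and a carbon with a six-membered ring. The step is the passage of two linked aromatic rings through one plane. Around C8-C3, C6 bears an aryl ring, N1 is bare, C10 bears a fluorine and C9 bears a hydrogen. Going through the plane brings C10 past N1 and C9 past C6. Behind both energies and geometries stands OrbMol v2, which is a neural network potential.

The forecaster looked at the neighbours of the moving ring, the bare ring nitrogen N1 and C6 with its pyridyl ring. In the flat form the fluorine on C10 pointed at the lone pair of N1; the outward splay of the exocyclic angles of a five-membered ring removed any steric wall, yet electron-rich atoms faced each other, and the forecaster judged this contact repulsive. On the other side H9 pushed toward C4, and the forecaster took that clash as moderate but real, with the neighbouring pyridyl ring already steeply twisted and presenting its face to H9. Conjugation with the electron-rich bicycle favoured flatness, but the forecaster judged it outweighed by the penalties together, leaving a clearly twisted minimum, wider than for a simple biaryl on a five-membered ring. Flattening seemed to cost little in steric terms while adding electrostatic repulsion and the contact at H9 and regaining some conjugation. The pyridyl ring could twist further to relieve strain, which in the forecaster's view softened the barrier to a low but not negligible one.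

The calculated path begins with the torsions. The twist about C8-C3 moves from about 55° in the form it leaves to 1° in the transition structure and to about 55° in the form it reaches. At the transition state the torsion C10-C8-C3-C6 comes to 179°. In the form it leaves C8-C3 is 1.47 Å, at the saddle point 1.48 Å, in the form it reaches 1.47 Å. C6-C4 turns as well on the way. The contacts on either flank of the moving ring come next. Where C10 passes N1, the nearest approach is F2···N1 at 2.66 Å, and where C9 passes C6, the nearest approach is H9···C4 at 2.38 Å. The energies follow from this geometry.

The zero is the starting form, in gas-phase electronic energy. The path crosses a saddle point 3.9 kcal/mol above the start. The path was traced from a single initial conformer. The end lies at 0.5 kcal/mol against the start, which counts as level. The potential stands in for ωB97M-V with def2-TZVPD.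

Set against the forecast, the figures read as follows. For the twist at the start the forecast came to 42°, about 13° too narrow. On the barrier the forecaster named 3.5 kcal/mol, which is 0.4 kcal/mol too low. Only this passage was computed, not the one that brings C10 past C6.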